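Let us begin with what the forecaster could see, and what not. It had the two drawn molecules, the list of bonds that change, and the question; it had no number from any calculation. On the board we write `Cl/[CH:8]=[CH:3]/[CH:4]=[CH2:2].O=C1C=C(Cl)C(=O)[CH:1]=[CH:9]1>>O=C1C=C(Cl)C(=O)[C@H:1]2[C@@H:8](Cl)[CH:3]=[CH:4][CH2:2][C@@H:9]12`, and we fix the names: partner A is `[CH2:2]=[CH:4]/[CH:3]=[CH:8]/Cl`, which bears C2, C3, C4 and C8, and partner B is `O=C1[CH:9]=[CH:1]C(=O)C(Cl)=C1`, which bears C1 and C9. From the drawing alone, C2-C9 forms and C8-C1 forms. C2-C4 drops to a single bond, C3-C8 drops to a single bond, C9-C1 drops to a single bond, and C4-C3 rises to a double bond. The chlorine of the chain stands on C8, while C2 is a plain methylene end. C1 and C9 each sit next to a carbonyl group of the ring.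

Now the forecast itself. The forecaster reasoned that the two carbonyl groups pull electron density away from the reacting double bond, and that the chain would be the giving side. It thought that the chlorine on one chain end would put the greater weight of the filled frontier orbital on the other, unsubstituted end. The methylene end should therefore grip its ring carbon tightly at the saddle point, and the chlorine-bearing end was expected to stay further from its own ring carbon. For the barrier, the forecaster argued that the doubly carbonyl-flanked double bond should bring the height down, but that the chlorine would temper the giving ability of the chain. As to the look of the saddle point, the forecaster judged that the new bonds would still be long while noticeable distortion would already be there, and it concluded that the transition state would be central.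

We turn to the calculation, geometry before anything else. On the overall course, the path runs in one stage, and the reacting atoms form a ring of six atoms in the endo arrangement. At the methylene end, the optimised structure has a C2-C9 distance of 2.08 Å at the transition state. The forecast of 2.15 Å for C2-C9 was 0.07 Å too long, which counts as a hit. At the chlorine-bearing end we find a C8-C1 distance of 2.38 Å. For this second contact, the forecast of 2.35 Å for C8-C1 was 0.03 Å too short, which counts as a hit.

Next we ask how high the saddle point lies, and for that we need a convention: barriers are counted from the separated molecules; unless something else is named they are given in electronic energy, in the gas phase, at ωB97M-V/def2-TZVP//B3LYP-D3(BJ)/def2-SVP. With the structures fixed, we can walk through the functionals on the board: keeping the structures of the saddle point and of the minima on both sides as B3LYP-D3(BJ)/def2-SVP gave them, the barrier in electronic energy above the separated molecules in the gas phase is 6.0 kcal/mol at B3LYP-D3(BJ)/def2-SVP, 7.2 kcal/mol at PBE0-D3(BJ)/def2-TZVP, 12.6 kcal/mol at ωB97X-D/6-311+G(d,p), 15.2 kcal/mol at ωB97X-D/def2-TZVP and 13.4 kcal/mol at ωB97M-V/def2-TZVP. On the height, then, the blind forecast of 16.0 kcal/mol for the barrier in electronic energy above the separated molecules at ωB97M-V/def2-TZVP//B3LYP-D3(BJ)/def2-SVP in the gas phase was 2.6 kcal/mol too high.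

What remains is where along the way the saddle point sits. One word on the bookkeeping: charges are IAO charges and bond orders are Wiberg bond orders in the IAO basis, at B3LYP-D3(BJ)/def2-SVP. Bond by bond, C2-C9 stands at 44% of its change in bond order at the transition state, and C8-C1 stands at 28% of its change in bond order. The computed mean says that on average the two forming bonds stand at 36% of their change in bond order. Regarding position, the blind forecast that the transition state would be central does not hold: the saddle point is early.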